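Look at what is drawn in `CC(=O)O[C:5]1=[CH:8][C:1](=O)[C@H:9]1F`. The molecule has a four-membered ring. C9 carries the fluorine and one hydrogen. C1, one neighbour of C9, carries the carbonyl oxygen. C5, the other neighbour of C9, carries the acetoxy group. C8 lies between C5 and C1 and carries one hydrogen.

What has to happen? C1-C9 breaks, and the ring opens. C1-C8 rises to a double bond, which leaves a ketene at C1. C5-C9 rises to a double bond as well, and C8-C5 drops to a single bond.

So where is the fork? You will find the same bonds changing on both paths. The paths differ in the alkene that you get at C5-C9. On the Z-alkene path, `CC(=O)O[C:5]1=[CH:8][C:1](=O)[C@H:9]1F>>CC(=O)O/[C:5]([CH:8]=[C:1]=O)=[CH:9]\F`, the product `CC(=O)O/[C:5]([CH:8]=[C:1]=O)=[CH:9]\F` has the fluorine on the same side of C5-C9 as the acetoxy oxygen. On the E-alkene path, `CC(=O)O[C:5]1=[CH:8][C:1](=O)[C@@H:9]1F>>CC(=O)O/[C:5]([CH:8]=[C:1]=O)=[CH:9]/F`, the product `CC(=O)O/[C:5]([CH:8]=[C:1]=O)=[CH:9]/F` has the fluorine on the same side as C8. The reactants drawn for the two paths are mirror images, but either enantiomer can take either path.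

What would you predict from the structures alone? The forecaster pictured the fluorine rotating outward on the Z-alkene path and inward on the E-alkene path. The forecaster reasoned that outward rotation would keep the fluorine lone pairs clear of the breaking bond. It argued that the carbon-fluorine antibonding orbital would then accept density from that bond. It thought that inward rotation would force the lone pairs into the developing pi system and toward the ketene fragment. The forecaster judged that the fluorine beside the ester oxygen in the Z-alkene product would be a mild complication. The forecaster reasoned that the transition state would be early enough for the outward preference to dominate. The forecaster expected that the Z-alkene path would have the lower barrier, and it guessed a size for the gap.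

The level is ωB97M-V/def2-TZVP//B3LYP-D3(BJ)/def2-SVP in the gas phase and the energies are given in electronic energy, unless something else is named; a barrier is counted from the reactant at its lowest located minimum. On the order of the two barriers, the blind forecast that the Z-alkene path would have the lower barrier holds: the barrier in electronic energy above the reactant at its lowest located minimum at ωB97M-V/def2-TZVP//B3LYP-D3(BJ)/def2-SVP in the gas phase on the E-alkene path, 35.9 kcal/mol, is higher than that on the Z-alkene path, 25.9 kcal/mol. The blind forecast of 5.0 kcal/mol for the gap by which the Z-alkene path would lie below the other, both barriers taken in electronic energy above the reactant at its lowest located minimum at ωB97M-V/def2-TZVP//B3LYP-D3(BJ)/def2-SVP in the gas phase, came out 5.0 kcal/mol too small.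

In the calculation, the barrier in electronic energy above the reactant at its lowest located minimum at ωB97M-V/def2-TZVP//B3LYP-D3(BJ)/def2-SVP in the gas phase of the E-alkene path lies 10.0 kcal/mol above that of the Z-alkene path. The Z-alkene path is favoured over the E-alkene path, of the paths computed.

Now you can turn to the transition states themselves, and you need one convention for that: bond orders are Wiberg bond orders in the IAO basis, at B3LYP-D3(BJ)/def2-SVP. What does the breaking bond C1-C9 look like at each transition state? The two paths are about the same in the C1-C9 distance and the share of its change in bond order that C1-C9 has made, all at the transition state.

What about the two products? The reaction energy in electronic energy between the separate, relaxed molecules of the two sides at ωB97M-V/def2-TZVP//B3LYP-D3(BJ)/def2-SVP in the gas phase on the Z-alkene path, 3.8 kcal/mol, and that on the E-alkene path, 3.1 kcal/mol, are about the same.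

One more pair of barriers remains, and you can hold it beside the first pair yourself. The barrier in electronic energy above the reactant at its lowest located minimum at B3LYP-D3(BJ)/def2-SVP in the gas phase on the E-alkene path, 31.7 kcal/mol, is higher than that on the Z-alkene path, 21.9 kcal/mol.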